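Both sides of the step carry the same pyridine ring, the vinyl sulfone arm on that ring and the fluorophenyl ring on the sulfur, and the change lies at the nickel centre, from an alkyl complex to a hydride holding an alkene: `[Ni:2]([CH2:6][CH2:4]c1cnc(/C=C/S(=O)(=O)c2cccc(F)c2)cc1)(<-[P:5](C(C)(C)C)(C(C)(C)C)C(C)(C)C)[Cl:3]>>[NiH:2]<-1([Cl:3])(<-[CH:4](=[CH2:6]1)c1ccc(nc1)/C=C/S(=O)(=O)c1cc(ccc1)F)<-[P:5](C(C)(C)C)(C(C)(C)C)C(C)(C)C`. What happens here is the loss of a beta hydrogen from a nickel alkyl to the metal. The ligands of Ni2 at the start include tri-tert-butylphosphine and chloride, and the alkyl chain reaches Ni2 through C6, with C4 next along it carrying the pyridine ring. Behind energies and coordinates stands OrbMol v2 (a neural network potential). By the drawing, Ni2-H4 forms, and C4-H4 breaks; C4 joins Ni2 as part of the bound alkene. This is one step of the cycle, from a complex treated as already formed. The drawing leaves it out, but at the start H4 and C4 are already held by Ni2, an agostic contact.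

The forecaster saw the structures, the type of step, the method and a remark on the start, and no number. The forecaster reasoned that the start was already a held complex, with no ligand to lose and no rotation to make, so most of the cost of reaching the geometry had been paid and only a short shift of H4 from C4 to the metal remained. The phosphine on P5 was judged to keep the nickel centre compact and low-coordinate, neither blocking the hydrogen shift nor much assisting it. Setting the strong alkyl donor against the strong phosphine donor seemed to unsettle the start a little, and chloride looked like a weak partner that suited the arriving hydride. The pyridine ring on C4 was taken to stabilise the forming alkene and, made electron-poor by the vinyl sulfone, to turn that alkene into a better acceptor from nickel, with a small opposing effect on the hydridic character of C4-H4. Nickel-hydrogen bonds being fairly weak, the forecaster settled on a step a little uphill with a late-ish saddle point, and on H4 almost fully arrived on Ni2 there.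

The calculation gives the following account. C4-H4 is 1.21 Å at the start, and Ni2-C4 is 2.11 Å at the start. On Ni2, C6 lies opposite P5 at the start and the former H4 opposite Cl3 at the end, and no rearranged form was calculated. Ni2-H4 passes from 1.61 Å at the start to 1.43 Å at the transition state and to 1.42 Å at the end, and for Ni2-H4 at the saddle the guess came to 1.47 Å, 0.04 Å too long. No length is given for C4-H4 at the saddle, where the method is less sure. The carbons C6 and C4 become the bound alkene in the drawing, and their bond is the next to read. C6-C4 moves from 1.47 Å at the start to 1.40 Å at the saddle and to 1.36 Å at the end, while Ni2-C6 moves from 1.89 Å at the start to 2.01 Å at the saddle point. Ni2 holds P5 and Cl3 in every drawn form. Ni2-P5 measures 2.26 Å in the transition structure, against 2.34 Å at the start and 2.21 Å at the end, and Ni2-Cl3 measures 2.22 Å in the transition state, against 2.17 Å at the start and 2.25 Å at the end. At the saddle point the angle P5-Ni2-H4 comes to 81°; it is 88° at the start and 75° at the end. All three points were computed with paired spins, as a singlet.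

The energies complete the answer. OrbMol v2 approximates ωB97M-V/def2-TZVPD; a small network trained at that level on like steps corrected the electronic energies. Electronic energies hold no zero-point energy, while a hydrogen moves in this step. The scale is gas-phase electronic energy, from the starting form, unless noted. The calculated step climbs over a 2.5 kcal/mol barrier in electronic energy. The barrier comes from one starting conformer. On the barrier in electronic energy the forecaster named 5.0 kcal/mol, which is 2.5 kcal/mol too high. The end minus the start is 0.1 kcal/mol in electronic energy, too little to call one the lower. The correction enters the electronic energy only, and the thermal terms are the potential's own. The same saddle point presents an activation barrier of 2.2 kcal/mol in free energy (298 K, one atmosphere, low modes treated after Grimme), and the free energy of the step at 298 K comes to 0.5 kcal/mol. In one direction, forward or back, the barrier is near the error of the method.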